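Study notes on one step, for later. The forecaster could see the structures, the bonds that change, the level and the medium, and it could see no number from the calculation.

The step as drawn is `CCc1cccc[c:8]1[O:4]/[C:7](C)=[N:1]/C>>CCc1cccc[c:8]1[N:1](C)[C:7](C)=[O:4]`. As drawn, from left to right, this step is a Chapman rearrangement.

Reading the left side: O4 is bonded to the ring carbon C8 and to C7. C7 carries a methyl group and a double bond to N1, and N1 carries a methyl group of its own. An ethyl group stands on the ring carbon next to C8. Reading the right side: N1 is bonded to C8, to C7 and to its methyl group, and C7 has a double bond to O4. So C8-N1 forms, C8-O4 breaks, O4-C7 rises to a double bond and C7-N1 drops to a single bond.

The forecaster reasoned that N1 would attack C8 while the C8-O4 bond let go, all in one motion. It pictured the ring taking on anionic character at C8 for that moment. It also pictured C8, O4, C7 and N1 held together in one small ring at the saddle point. The forecaster thought that this ring would force a very tight angle at C8 and make the step costly. That cost should remain even with a strong pull toward the product, where a carbonyl and an amide would replace the carbon-nitrogen double bond and the aryl ether link. The forecaster judged that the ethyl group next to C8 would slightly disfavour attack at C8 and leave the barrier roughly where a bare ring would put it.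

For the shape of the saddle point, the forecaster argued that the small ring should force the two partial bonds to similar lengths. It reasoned that the strong pull toward the product would shift the saddle toward the reactant side, and that the tight ring would work against that shift. The forecaster concluded that the transition state would be central. It expected C8-O4 to be slightly shorter than C8-N1 there.

Now the calculation. Unless something else is named, an energy here is an electronic energy at ωB97X-D/def2-TZVP on geometries from B3LYP-D3(BJ)/def2-SVP in the gas phase, and a barrier is counted from the minimum at the reactant end of the path.

How high is the climb? The calculation gives a barrier in electronic energy above the minimum at the reactant end of the path at ωB97X-D/def2-TZVP//B3LYP-D3(BJ)/def2-SVP in the gas phase that comes to 42.8 kcal/mol. The blind forecast of 43.0 kcal/mol for the barrier in electronic energy above the minimum at the reactant end of the path at ωB97X-D/def2-TZVP//B3LYP-D3(BJ)/def2-SVP in the gas phase lies 0.2 kcal/mol over the calculated value and counts as a hit. For the step as a whole, the energy balance is a reaction energy of -17.9 kcal/mol in electronic energy between the minima at the two ends of the path at ωB97X-D/def2-TZVP//B3LYP-D3(BJ)/def2-SVP in the gas phase.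

Next comes the geometry, beginning with the bond that breaks. The reactant end of the path has C8-O4 measuring 1.39 Å at the reactant end of the path. The optimised transition state has C8-O4 measuring 1.76 Å at the transition state, and the forecast of 1.92 Å for C8-O4 is 0.16 Å longer than the calculated value.

Then the bond that forms. The same transition state has C8-N1 measuring 1.87 Å. The forecast of 1.98 Å for C8-N1 is 0.11 Å longer than the calculated value and counts as a hit. The product end of the path has C8-N1 measuring 1.44 Å at the product end of the path.

Lengths alone leave the electrons open, so charges and bond orders come next. By bond order is meant the Wiberg bond order in the IAO basis, by charge the IAO charge, at B3LYP-D3(BJ)/def2-SVP. For O4, the reactant end of the path has O4 with a charge of -0.34 e at the reactant end of the path, and the transition state has O4 with a charge of -0.41 e at the transition state. For N1, the reactant end of the path has N1 with a charge of -0.33 e at the reactant end of the path, and the transition state has N1 with a charge of -0.24 e at the transition state.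

How far have the bonds come at the saddle point? The two bonds at C8 appear as C8-N1 with a bond order of 0.49 and C8-O4 with a bond order of 0.54. The two bonds at C7 appear as O4-C7 with a bond order of 1.28 and C7-N1 with a bond order of 1.56. Put as progress along the path, C8-N1 has made 50% of its change in bond order, and C8-O4 has made 44% of its change in bond order. The two forming and breaking bonds have made 47% of their change in bond order on average. On the look of the transition state, the blind forecast that the transition state would be central holds: this is a central transition state.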